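A discussion of the reaction `O=[C:4]=[C:6](Cl)Cl.CC(C)(c1ccco1)[C:2]#[CH:5]>>CC(C)(c1ccco1)[C:2]1=[CH:5][C:6](Cl)(Cl)[C:4]1=O` begins with the frontier orbitals of its two molecules: partner A is `O=[C:4]=[C:6](Cl)Cl`, which bears C4 and C6, and partner B is `[CH:5]#[C:2]C(C)(C)c1ccco1`, which bears C2 and C5. Partner A has the HOMO of partner A at -6.5 eV at B3LYP-D3(BJ)/def2-SVP and the LUMO of partner A at -2.6 eV at B3LYP-D3(BJ)/def2-SVP. Partner B has the HOMO of partner B at -6.2 eV at B3LYP-D3(BJ)/def2-SVP and the LUMO of partner B at 0.1 eV at B3LYP-D3(BJ)/def2-SVP. Two pairings of a filled with an empty orbital are open here; which of them lies closer? The gap from the HOMO of partner B to the LUMO of partner A at B3LYP-D3(BJ)/def2-SVP, 3.6 eV, is smaller than the gap from the HOMO of partner A to the LUMO of partner B at B3LYP-D3(BJ)/def2-SVP, 6.6 eV.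

The step drawn here, read from left to right, is a [2+2] cycloaddition of a ketene with an alkyne to a cyclobutenone.

In the drawing, C4 carries the oxygen and C6 carries two chlorine atoms. On the other molecule, C5 carries a hydrogen, and C2 carries a carbon that bears two methyl groups and a furan ring. Two bonds form, C6-C5 and C4-C2. C6-C4 drops to a single bond, and C2-C5 drops to a double bond. The product holds a four-membered ring. Do the two new bonds grow at one pace, or does one of them run ahead, and if so, which? Where between reactant and product does the saddle point lie? What does it cost to bring each partner into shape, and how high is the climb?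

The optimised saddle point has a single imaginary frequency of 217i cm-1 and lengths of 2.83 Å for C6-C5 and 1.76 Å for C4-C2 at the transition state. The finished ring has C6-C5 measuring 1.51 Å at the product end of the path and C4-C2 measuring 1.50 Å.

Bond orders are Wiberg bond orders in the IAO basis, at B3LYP-D3(BJ)/def2-SVP. The new bonds carry a bond order of 0.13 for C6-C5 at the transition state and a bond order of 0.51 for C4-C2. The bonds already present in the partners show a bond order of 1.42 for C6-C4 and a bond order of 2.33 for C2-C5. At the transition state, C4-C2 is further along than C6-C5. As a share of the whole change, C6-C5 stands at 13% of its change in bond order at the transition state, while C4-C2 stands at 51% of its change in bond order. What motion does the imaginary mode carry? Of the stretching of the two forming bonds in the imaginary mode, C4-C2 makes up 100%. And the place on the path? The saddle point is early, and the calculation assigns it a synchronicity of 0.40 at the transition state.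

The questions of cost and height remain. Unless something else is named, an energy here is an electronic energy at ωB97M-V/def2-TZVP on geometries from B3LYP-D3(BJ)/def2-SVP in the gas phase and a barrier is counted from the complex of the two partners. For the shape of each partner, the electronic distortion energy of partner A at B3LYP-D3(BJ)/def2-SVP in the gas phase, 26.8 kcal/mol, is larger than that of partner B, 8.3 kcal/mol. Against this stands an electronic interaction energy of -25.8 kcal/mol between the two distorted partners at the transition state at B3LYP-D3(BJ)/def2-SVP in the gas phase. How high is the step? The calculation gives a barrier of 22.5 kcal/mol at ωB97M-V/def2-TZVP//B3LYP-D3(BJ)/def2-SVP in the gas phase, in electronic energy, above the complex of the two partners. Where does it end? As computed, the step closes with a reaction energy of -51.1 kcal/mol at ωB97M-V/def2-TZVP//B3LYP-D3(BJ)/def2-SVP in the gas phase, in electronic energy, between the minima at the two ends of the path.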